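Let me look at the drawing. In `C[C:6](C)=[C:3]=O`, C6 carries two methyl groups and is double-bonded to C3, and C3 carries an oxygen. In `BrC=[C:8]=[O:9]`, C8 carries O9, and its other neighbour is a carbon with a bromine atom and a hydrogen. Now the product, `C[C:6]1(C)[C:3](=O)[O:9]/[C:8]1=C\Br`. C6 keeps both methyl groups and is joined to C8. O9 is joined to C3. That makes two new bonds: C6-C8 forms and C3-O9 forms. C6-C3 drops to a single bond, and C8-O9 drops to a single bond. The carbon with the bromine stays outside the ring, double-bonded to C8. The ring as drawn has four atoms: C6, C3, O9 and C8.

As drawn, from left to right, this step is a [2+2] cycloaddition of two ketenes to a 4-alkylidene beta-lactone (the diketene type).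

What is open? How high is the barrier of this step? How large is the reaction energy? How far do those numbers differ from one level to the next? I need a place to begin. The saddle point and the minima on both sides were optimised at B3LYP-D3(BJ)/def2-SVP. Every other level I use is a single point on those structures. I begin with the level of the optimisation.

Unless something else is named, an energy here is an electronic energy at B3LYP-D3(BJ)/def2-SVP in the gas phase, and a barrier is counted from the separated molecules.

For the climb I take a 9.9 kcal/mol barrier in electronic energy above the separated molecules at B3LYP-D3(BJ)/def2-SVP in the gas phase. For the whole step I note a -35.7 kcal/mol reaction energy in electronic energy between the separate, relaxed molecules of the two sides at B3LYP-D3(BJ)/def2-SVP in the gas phase. That is my reference.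

Now the other levels, one functional after another, and within each functional one basis set after another. I start with the first of them. The saddle point stands at an 8.6 kcal/mol barrier in electronic energy above the separated molecules at M06-2X/6-31G(d)//B3LYP-D3(BJ)/def2-SVP in the gas phase. The two sides are separated by a -41.5 kcal/mol reaction energy in electronic energy between the separate, relaxed molecules of the two sides at M06-2X/6-31G(d)//B3LYP-D3(BJ)/def2-SVP in the gas phase. How far is that barrier from my reference? In electronic energy in the gas phase, the change from B3LYP-D3(BJ)/def2-SVP to M06-2X/6-31G(d)//B3LYP-D3(BJ)/def2-SVP lowers the barrier, counted from the separated molecules, by 1.3 kcal/mol.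

Same functional, other basis set. The saddle point now stands at a 10.9 kcal/mol barrier in electronic energy above the separated molecules at M06-2X/def2-TZVP//B3LYP-D3(BJ)/def2-SVP in the gas phase. For the two sides I write down a -35.2 kcal/mol reaction energy in electronic energy between the separate, relaxed molecules of the two sides at M06-2X/def2-TZVP//B3LYP-D3(BJ)/def2-SVP in the gas phase. I check this barrier against the reference too. In electronic energy in the gas phase, the change from B3LYP-D3(BJ)/def2-SVP to M06-2X/def2-TZVP//B3LYP-D3(BJ)/def2-SVP moves the barrier, counted from the separated molecules, by 1.0 kcal/mol, which counts as about the same.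

I turn to the last functional. The calculation puts the saddle point at a 6.2 kcal/mol barrier in electronic energy above the separated molecules at PBE0-D3(BJ)/def2-SVP//B3LYP-D3(BJ)/def2-SVP in the gas phase. The two sides come out with a -43.7 kcal/mol reaction energy in electronic energy between the separate, relaxed molecules of the two sides at PBE0-D3(BJ)/def2-SVP//B3LYP-D3(BJ)/def2-SVP in the gas phase. Once more, the shift. In electronic energy in the gas phase, the change from B3LYP-D3(BJ)/def2-SVP to PBE0-D3(BJ)/def2-SVP//B3LYP-D3(BJ)/def2-SVP lowers the barrier, counted from the separated molecules, by 3.7 kcal/mol.

One level remains. Here I find a 7.1 kcal/mol barrier in electronic energy above the separated molecules at PBE0-D3(BJ)/def2-TZVP//B3LYP-D3(BJ)/def2-SVP in the gas phase. The step itself has a -39.2 kcal/mol reaction energy in electronic energy between the separate, relaxed molecules of the two sides at PBE0-D3(BJ)/def2-TZVP//B3LYP-D3(BJ)/def2-SVP in the gas phase. The reference again, for this barrier. In electronic energy in the gas phase, the change from B3LYP-D3(BJ)/def2-SVP to PBE0-D3(BJ)/def2-TZVP//B3LYP-D3(BJ)/def2-SVP lowers the barrier, counted from the separated molecules, by 2.8 kcal/mol.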